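Note to self on calibration, one cycloaddition step. The forecaster saw the drawn structures, the list of bonds that change, the level and the medium. It saw no energy, no optimised geometry, no bond order.

The reaction as drawn is `[CH:2]#[N+:3][CH2-:7].C[C:9]#[C:8]C(F)(F)F>>C[C:9]1=[C:8](C(F)(F)F)[CH:2]=[N:3][CH2:7]1`. Partner A is `[CH:2]#[N+:3][CH2-:7]`, which bears C2, N3 and C7, and partner B is `C[C:9]#[C:8]C(F)(F)F`, which bears C8 and C9. Reading off the drawing: C2, N3 and C7 make a chain of three atoms with a positive formal charge on N3 and a negative one on C7. On the other molecule C8 bears the trifluoromethyl group and C9 bears the methyl group. C2-C8 forms and C7-C9 forms, so a five-membered ring closes in the product `CC1=C(C(F)(F)F)C=NC1`.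

Now the reasoning from structures alone. The forecaster reasoned that the three-atom chain is a strong donor with its largest frontier amplitude on C7, though that choice of atom is probably mistaken: in this nitrile ylide the largest HOMO amplitude is usually placed on C2. It thought that the trifluoromethyl group should pull down the acceptor orbital of the alkyne, and that C9 should be the more electrophilic carbon. The forecaster concluded that the orbital gap would be small and that the barrier should therefore be low. From the same polarisation it expected C7-C9 to be the clearly shorter of the two forming bonds at the saddle point, with C2-C8 expected to be the longer one. The forecaster argued that a low barrier and a strongly downhill ring closure should put the saddle point early.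

On to the computed side, geometry before energies. The optimised saddle point carries a single imaginary frequency of 322i cm-1. The bond next to the trifluoromethyl group comes out with C2-C8 at 2.39 Å at the transition state. The forecast of 2.55 Å for C2-C8 is 0.16 Å longer than the calculated value. At the methyl-bearing carbon the optimised structure has C7-C9 at 2.59 Å. For this second distance, the forecast of 2.25 Å for C7-C9 is 0.34 Å shorter than the calculated value. The guess that C7-C9 would be the shorter of the two forming bonds does not hold: it is the longer one.

Next question: how far have the bonds changed at that point? A convention to fix beforehand: by bond order is meant the Wiberg bond order in the IAO basis, by charge the IAO charge, at B3LYP-D3(BJ)/def2-SVP. The new contacts show a bond order of 0.20 for C2-C8 at the transition state and a bond order of 0.18 for C7-C9. Inside the alkyne the calculation finds a bond order of 2.57 for C8-C9. Counted as progress, on average the two forming bonds stand at 18% of their change in bond order. Concerning the position of the saddle point along the path, the blind forecast that the transition state would be early holds: the saddle point is early.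

Charge flow, for my own bookkeeping: partner A has given up 0.14 e of charge at the transition state. The frontier orbitals can be set beside that, because the gap from the HOMO of partner B to the LUMO of partner A at B3LYP-D3(BJ)/def2-SVP, 7.7 eV, is larger than the gap from the HOMO of partner A to the LUMO of partner B at B3LYP-D3(BJ)/def2-SVP, 5.8 eV.

Finally the energies. Convention for these notes: energies are given in electronic energy with zero-point energy at ωB97M-V/def2-TZVP//B3LYP-D3(BJ)/def2-SVP in the gas phase, unless something else is named, and a barrier is counted from the complex of the two partners. The ring closure ends with a reaction energy in electronic energy with zero-point energy between the minima at the two ends of the path at ωB97M-V/def2-TZVP//B3LYP-D3(BJ)/def2-SVP in the gas phase that comes to -88.9 kcal/mol. Other functionals on the same geometry, for a feel of the spread: one gives a 9.1 kcal/mol barrier in electronic energy with zero-point energy above the complex of the two partners at M06-2X/6-311+G(d,p)//B3LYP-D3(BJ)/def2-SVP in the gas phase. Another gives a 12.1 kcal/mol barrier in electronic energy with zero-point energy above the complex of the two partners at ωB97X-D/def2-TZVP//B3LYP-D3(BJ)/def2-SVP in the gas phase. The height I want to remember for this step is a 10.5 kcal/mol barrier in electronic energy with zero-point energy above the complex of the two partners at ωB97M-V/def2-TZVP//B3LYP-D3(BJ)/def2-SVP in the gas phase. As to that height, the blind forecast of 6.0 kcal/mol for the barrier in electronic energy with zero-point energy above the complex of the two partners at ωB97M-V/def2-TZVP//B3LYP-D3(BJ)/def2-SVP in the gas phase lies 4.5 kcal/mol under the calculated value.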